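The forecaster had the two drawn structures, the list of bonds that change, the level and the medium, and no number from the calculation. The reactant is `C/[CH:1]=[C:9](\N)[CH:4]=O`, an open chain with an aldehyde group on C9, an amino group on the same carbon and a methyl group on C1. The product is `C[CH:1]1[C:4](=O)[CH:9]1N`, a three-membered ring made of C1, C4 and C9 with the carbonyl oxygen still on C4. Between the two drawings C4-C1 forms and closes the ring, C4-H4 breaks, C9-H4 forms, and C9-C1 drops to a single bond. The reacting atoms C1, C9, C4 and H4 form a ring of four atoms at the saddle point.

The forecaster reasoned that the step gives up a conjugated chain in exchange for a small ring. It reasoned that the amino group would no longer be conjugated with the carbonyl group in the product, mistakenly assuming such conjugation in the reactant, where the amino group is conjugated with the C9-C1 double bond and only cross-conjugated with the carbonyl group. The product was therefore expected to lie above the reactant in energy, and the barrier was expected to be large. The forecaster judged the shift of the hydrogen to be the demanding part, and it thought that the shift would need a compact arrangement in which the angle at the three carbons had already closed. The forecaster argued that a saddle point before an energy-rich product should look like that product. The new ring bond was expected to be advanced there, and H4 was expected to sit closer to C9 than to C4. The forecaster held that the amino group would help positive character at C9 somewhat, but it thought that this would not be enough to change the look of the saddle point.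

Now the geometry. The calculation gives C9-H4 at 1.61 Å and C4-C1 at 1.59 Å and C4-H4 at 1.24 Å at the transition state. To put those distances beside the bonding, a convention is needed: the bond orders are of Wiberg's kind, in the IAO basis and the charges are IAO charges, at B3LYP-D3(BJ)/def2-SVP on the data set's geometries. For the ring bond the calculation gives C4-C1 with a bond order of 0.81 at the transition state, and for the hydrogen's two contacts C4-H4 with a bond order of 0.56 and C9-H4 with a bond order of 0.25. The former double bond appears as C9-C1 with a bond order of 0.98. On how far each has come: C4-C1 has made 81% of its change in bond order, and C9-H4 has made 26% of its change in bond order. For the bond that the hydrogen gives up, C4-H4 has made 38% of its change in bond order. Over all of them, on average the three forming and breaking bonds stand at 49% of their change in bond order.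

The energies come next, and their convention has to be set down: what follows is electronic energy at B3LYP-D3/TZVP in the gas phase wherever nothing else is named, with each barrier counted from the reactant as the data set optimised it on its own. The energies are the RGD1 data set's own, at B3LYP-D3/TZVP; the set assigned the saddle point to this reaction with a trained classifier and reports no path followed from it at a DFT level; bond orders and charges are ours, at B3LYP-D3(BJ)/def2-SVP on the data set's geometries. For the height of the saddle point the calculation gives a barrier of 77.4 kcal/mol in electronic energy at B3LYP-D3/TZVP in the gas phase (above the reactant as the data set optimised it on its own). Between the open chain and the ring it gives a reaction energy of 30.1 kcal/mol in electronic energy at B3LYP-D3/TZVP in the gas phase (between the molecules of the two sides, each as the data set optimised it on its own). For the way back, ring to chain, it gives a reverse barrier of 47.2 kcal/mol in electronic energy at B3LYP-D3/TZVP in the gas phase (above the product as the data set optimised it on its own).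

That leaves the four items of the forecast, one at a time. On the height: the blind forecast of 68.0 kcal/mol for the barrier in electronic energy at B3LYP-D3/TZVP in the gas phase (above the reactant as the data set optimised it on its own) came out 9.4 kcal/mol too low. On the hydrogen's new contact: the blind forecast of 1.40 Å for C9-H4 at the transition state came out 0.21 Å too short. On the ring bond: the forecast of 1.95 Å for C4-C1 came out 0.36 Å too long. On the look of the saddle point: the blind forecast that the transition state would be late does not hold: this is a central transition state.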